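In `CC(C)C[C:2]1=[CH:1][CH:3]=[CH:4][CH2:9][S:10](=O)(=O)[CH2:5]1>>CC(C)C[C:2](/[CH:1]=[CH:3]\[CH:4]=[CH2:9])=[CH2:5].O=[S:10]=O` the bonds to deal with are C9-S10 and C5-S10: both break, and the drawing has no bond forming between atoms that were apart. The step drawn here, read from left to right, is a cheletropic loss of sulfur dioxide from a 2,7-dihydrothiepine 1,1-dioxide to a hexa-1,3,5-triene whose middle double bond is cis along the chain. The reactant `CC(C)C[C:2]1=[CH:1][CH:3]=[CH:4][CH2:9][S:10](=O)(=O)[CH2:5]1` is a seven-membered ring of six carbons and one sulfur. S10 carries two oxygens and is bonded to two methylene carbons, C9 and C5. Going round from C5, the ring reaches C2, which bears the isobutyl group and is doubly bonded to C1. A single bond, C1-C3, joins that double bond to the second ring double bond, between C3 and C4, and C4 is bonded to C9. C1, C3 and C4 each bear one hydrogen. In the products S10 has left with its two oxygens as `O=S=O`, and the ring has opened to the carbon chain `[CH2:9]=[CH:4]/[CH:3]=[CH:1]\[C:2](=[CH2:5])CC(C)C`. C2-C5, C1-C3 and C4-C9 each rises to a double bond, and C1-C2 and C3-C4 each drops to a single bond. C5 and C9 are now terminal methylene ends. Gas phase, electronic energies, barriers from the reactant at its lowest located minimum; the geometries come from B3LYP-D3(BJ)/def2-SVP. This step's barrier is 21.0 kcal/mol at B3LYP-D3(BJ)/def2-SVP and 38.0 kcal/mol at ωB97M-V/def2-TZVP: it moves by +17.0 kcal/mol. The class's own record, 137 steps computed alike: a median move of +16.9 kcal/mol, eight of ten from +16.2 kcal/mol to +17.3 kcal/mol: this step lies inside that span. The class's median added to the barrier at B3LYP-D3(BJ)/def2-SVP estimates the barrier at ωB97M-V/def2-TZVP for a next step computed alike, 0.7 kcal/mol being the allowance: in eight of ten cases or more a counted step stayed within the allowance. With no median added, this step's two barriers, 21.0 kcal/mol and 38.0 kcal/mol, are 17.0 kcal/mol apart; adding the median gives 37.9 kcal/mol and leaves 0.1 kcal/mol: within the allowance. This step belongs to the 137 steps counted.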